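What could the forecaster see? It had the structures, the list of bonds that change, the level and the medium. What could it not see? It had no number from the calculation, neither a length nor an energy. I start where it started, with the reaction as drawn: `C[C:4](O)=[O:5].C[CH2:2][C:6](C)(N)[OH:9]>>C[C:6](N)=[O:9].C[C:4](O)([OH:5])[CH2:2]C`. Partner A is `C[CH2:2][C:6](C)(N)[OH:9]`, which bears C2, H9, C6 and O9, and partner B is `C[C:4](=[O:5])O`, which bears C4 and O5.

I read the labels off one at a time. C6 bears a methyl, an amino group, the hydroxyl oxygen O9 and the ethyl group through C2. C2 is the methylene carbon of that ethyl group. C4 is the acid carbon, with a methyl, a hydroxyl and the double bond to O5. Two bonds break: C6-C2 and O9-H9. Two bonds form: C2-C4 and H9-O5. So the ethyl group moves from C6 to C4, and H9 moves from O9 to O5. C6-O9 rises to a double bond. C4-O5 drops to a single bond. The reacting atoms close a ring of six atoms: C2, C6, O9, H9, O5 and C4. On the right I see an amide and a carbon with two hydroxyl groups. That is my map of the atoms.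

Now the forecaster's reasoning. The forecaster reasoned that moving a carbon must stretch two strong sigma bonds to carbon at once. It reasoned that C2 should take on carbanion-like character with only a methyl to support it. The forecaster thought the acid carbonyl should be a poor acceptor of such a carbon. The forecaster concluded that these burdens should fix the height of the barrier. It expected the proton transfer to be the easier part of the step. The forecaster guessed a length for O9-H9 on that footing. The forecaster expected C2-C4 to stay long at the saddle point because a carbon transfer should pass through a loose structure. The forecaster argued that the amide forming at C6 should supply a driving force. The forecaster judged that this driving force should balance the stretched breaking bonds and leave the saddle point central.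

Now the calculation. The level is M06-2X/def2-TZVP//B3LYP-D3(BJ)/def2-SVP in the gas phase and the energies are given in electronic energy, unless something else is named; a barrier is counted from the separated molecules. The saddle point has a single imaginary frequency of 533i cm-1, and the path runs in one stage. How high is it? For a first figure I take a barrier in electronic energy above the separated molecules at B3LYP-D3(BJ)/def2-SVP in the gas phase that comes to 57.2 kcal/mol. The figure I carry forward is a barrier in electronic energy above the separated molecules at M06-2X/def2-TZVP//B3LYP-D3(BJ)/def2-SVP in the gas phase that comes to 68.9 kcal/mol. The blind forecast of 60.0 kcal/mol for the barrier in electronic energy above the separated molecules at M06-2X/def2-TZVP//B3LYP-D3(BJ)/def2-SVP in the gas phase lies 8.9 kcal/mol under the calculated value. For the two sides as a whole I note a reaction energy of -1.6 kcal/mol in electronic energy between the separate, relaxed molecules of the two sides at M06-2X/def2-TZVP//B3LYP-D3(BJ)/def2-SVP in the gas phase.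

What does the climb cost each partner? The electronic distortion energy of partner B at B3LYP-D3(BJ)/def2-SVP in the gas phase, 12.0 kcal/mol, is smaller than that of partner A, 80.0 kcal/mol. Next comes an electronic interaction energy of -34.9 kcal/mol between the two distorted partners at the transition state at B3LYP-D3(BJ)/def2-SVP in the gas phase. Which frontier pair lies closer? The gap from the HOMO of partner B to the LUMO of partner A at B3LYP-D3(BJ)/def2-SVP, 8.8 eV, is larger than the gap from the HOMO of partner A to the LUMO of partner B at B3LYP-D3(BJ)/def2-SVP, 6.9 eV.

Now the geometry, bond by bond. I begin with the forming carbon bond. Its target is C2-C4 measuring 1.54 Å at the product end of the path. The optimised structure has C2-C4 measuring 2.42 Å at the transition state. The forecast of 2.15 Å for C2-C4 is 0.27 Å shorter than the calculated value.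

Now the oxygen-hydrogen bond on O9. Its start is O9-H9 measuring 0.98 Å at the reactant end of the path. Then comes O9-H9 measuring 1.06 Å at the transition state. The forecast of 1.20 Å for O9-H9 is 0.14 Å longer than the calculated value.

Two bonds of the ring remain. For the breaking carbon bond I set C6-C2 measuring 1.54 Å at the reactant end of the path beside C6-C2 measuring 2.56 Å at the transition state. The new bond to H9 has H9-O5 measuring 1.37 Å, with H9-O5 measuring 0.98 Å at the product end of the path as its target.

Lengths are one measure. I want bond orders too. The bond orders are of Wiberg's kind, in the IAO basis and the charges are IAO charges, at B3LYP-D3(BJ)/def2-SVP. The two breaking bonds compare directly: the bond order of O9-H9 at the transition state, 0.59, is larger than that of C6-C2, 0.24. The forming pair stand at a bond order of 0.32 for C2-C4 at the transition state and a bond order of 0.27 for H9-O5.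

How far has each bond come? C6-C2 has covered 75% of the way to its product bond order. C2-C4 has covered 33% of the way to its product bond order. H9-O5 has covered 29% of the way to its product bond order, and O9-H9 has covered 29% of the way to its product bond order. As to the sequence, along the path C6-C2 changes before O9-H9. On average the four forming and breaking bonds stand at 42% of their change in bond order at the transition state. The blind forecast that the transition state would be central holds: the saddle point is central.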